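As drawn in `C[C:1](OO)([OH:4])[CH:3](C)C>>C[C:1](OO)=[O:4].C[CH2:3]C`, the reacting carbon C1 bears a methyl group, a hydroperoxy group and a hydroxyl group whose oxygen is O4, and its fourth bond runs to C3. C3 is the methine carbon of an isopropyl group, with two methyl groups and one hydrogen of its own. The steps of its class are taken from two public data sets and computed anew: those in which the same pattern of bonds between the same elements forms, breaks and changes in order. The reactant is a neutral open-chain molecule, and C1 carries two oxygen atoms and two carbon atoms through four single bonds. The hydroperoxy group is joined to C1 through its inner oxygen; its outer oxygen bears a hydrogen, and neither of these oxygens nor that hydrogen has a bond that changes in this step. H4 is the hydroxyl hydrogen on O4. In this step the O4-H4 bond breaks and the C3-H4 bond forms, which places H4 on carbon. The C3-C1 bond breaks in the same step, and that separates the single reactant molecule into two product molecules. The C1-O4 bond rises to a double bond. At the saddle point the reacting atoms C1, O4, H4 and C3 form a ring of four atoms. The methyl group on C1 and the two methyl groups on C3 keep their bonds from start to end, as does the hydrogen that C3 bears in the reactant. The products are `C[C:1](=[O:4])OO`, peracetic acid, in which C1 now bears O4 as a carbonyl oxygen, and `C[CH2:3]C`, propane, in which C3 bears the former H4 in addition to its own hydrogen. Both barriers are electronic energies in the gas phase, counted from the minimum at the reactant end of the path, on geometries from B3LYP-D3(BJ)/def2-SVP. -0.7 kcal/mol: by so much this step's barrier moves from M06-2X/def2-TZVP, 77.7 kcal/mol, to ωB97M-V/def2-TZVP, 77.0 kcal/mol. Among the 194 steps of its class computed alike the median move is -0.3 kcal/mol; between -1.2 kcal/mol and 0.0 kcal/mol lie eight of ten: this step lies inside that span. Between M06-2X/def2-TZVP and ωB97M-V/def2-TZVP the class's median move is small, -0.3 kcal/mol: on a next step of this class computed alike it is the allowance that counts: 0.9 kcal/mol around the barrier at M06-2X/def2-TZVP with the median added, as in eight of ten or more of these steps. For this step too the sum came within the allowance: 77.4 kcal/mol, 0.4 kcal/mol from its barrier at ωB97M-V/def2-TZVP; without the median added the miss is 0.7 kcal/mol; this step is one of the 194 steps counted.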